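To the forecaster the step `C[C:3](C[CH:6]=[O:7])([NH2:2])[CH2:1]O>>[H]/[N:2]=[C:3](\C)C[CH:6]([OH:7])[CH2:1]O` was an alkyl migration coupled to a proton transfer. In the drawn structures the reactant `C[C:3]([NH2:2])([CH2:1]O)C[CH:6]=[O:7]` carries on the quaternary carbon C3 an amino group, a methyl group, the hydroxymethyl carbon C1 and a methylene group that leads on to the aldehyde carbon C6. On the way to the product `[H]/[N:2]=[C:3](\C)C[CH:6]([OH:7])[CH2:1]O` the bond C3-C1 breaks and the bond C1-C6 forms, while H2 leaves N2 and ends on O7.

The forecaster reasoned that a saturated carbon shared between two centres across a small ring would be costly to move. It reasoned that such a carbon would have neither a lone pair nor a pi system to support the bridging situation, and that the overlap in the small ring should be poor. The forecaster thought that the push of the nitrogen lone pair toward a carbon-nitrogen double bond would ease the shift somewhat, and that the delivery of the proton to the carbonyl oxygen should help as well. The polar aldehyde was expected to help in the same direction. The barrier was nevertheless expected to stay in the range of unassisted alkyl shifts. On the energy balance the forecaster argued that one carbon-carbon bond would be exchanged for another, a bond from nitrogen to hydrogen for one from oxygen to hydrogen, and a carbonyl group for an imine. The forecaster concluded that the step should be close to thermoneutral, so the saddle point should be central. The breaking carbon-carbon bond was expected to be stretched past its normal length yet still partly intact. The new bond from oxygen to hydrogen was expected to be partly made.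

The geometry comes before the energy. In the optimised reactant the carbon-carbon bond that must go appears as C3-C1 measuring 1.55 Å at the reactant end of the path, and the saddle point shows C3-C1 measuring 2.45 Å at the transition state. The forecast of 2.15 Å for C3-C1 was 0.30 Å too short. The proton is the next item: the saddle point has O7-H2 measuring 1.73 Å, beside N2-H2 measuring 1.05 Å. For this contact, the forecast of 1.30 Å for O7-H2 was 0.43 Å too short.

A convention is needed for how far each bond has come: by bond order is meant the Wiberg bond order in the IAO basis, by charge the IAO charge, at B3LYP-D3(BJ)/def2-SVP. By that count, C3-C1 has made 75% of its change in bond order at the transition state, and C1-C6 has made 44% of its change in bond order. For the two bonds to the proton, N2-H2 has made 16% of its change in bond order, and O7-H2 has made 13% of its change in bond order. The overall count follows: on average the four forming and breaking bonds stand at 37% of their change in bond order. As to where the saddle point lies on the path, the blind forecast that the transition state would be central does not hold: the saddle point is early.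

What remains is the height of the saddle point, and the energies need their convention: unless something else is named, an energy here is an electronic energy at ωB97M-V/def2-TZVP on geometries from B3LYP-D3(BJ)/def2-SVP in the gas phase, and a barrier is counted from the minimum at the reactant end of the path. The calculation finds a 1.2 kcal/mol reaction energy in electronic energy between the minima at the two ends of the path at ωB97M-V/def2-TZVP//B3LYP-D3(BJ)/def2-SVP in the gas phase. The climb itself is a barrier in electronic energy above the minimum at the reactant end of the path at ωB97M-V/def2-TZVP//B3LYP-D3(BJ)/def2-SVP in the gas phase that comes to 69.4 kcal/mol. The blind forecast of 52.0 kcal/mol for the barrier in electronic energy above the minimum at the reactant end of the path at ωB97M-V/def2-TZVP//B3LYP-D3(BJ)/def2-SVP in the gas phase was 17.4 kcal/mol too low.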